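`C[Se@@:7]([CH2:8][C:9]([N+](=O)[O-])=[CH2:3])=[O:4]>>C[Se:7][O:4][CH2:3][C:9]([N+](=O)[O-])=[CH2:8]`

`CC(C)(C)O[C:9](=[CH2:3])[CH2:8][Se@@:7](C)=[O:4]>>CC(C)(C)O[C:9]([CH2:3][O:4][Se:7]C)=[CH2:8]`

Each of the two reactions drawn here, read from left to right, is a [2,3]-sigmatropic rearrangement of an allylic sulfoxide or selenoxide (the Mislow-Evans type).

What stays the same in the nitro member, drawn first, and the tert-butoxy member, drawn second, is the reacting frame. In each starting molecule, selenium Se7 carries a methyl group and the oxygen O4. Se7 is joined through the methylene carbon C8 to C9, and C9 has a double bond to the terminal methylene carbon C3, so each molecule is an allyl methyl selenoxide. In both reactions the new bond C3-O4 forms and C8-Se7 breaks. C9-C8 rises to a double bond, C3-C9 drops to a single bond, and Se7-O4 drops to a single bond. The reacting atoms Se7, C8, C9, C3 and O4 form a ring of five atoms at the transition state. One group is changed, and it sits on C9: a nitro group, bonded through its nitrogen, in the nitro member, and a tert-butoxy group, bonded through its oxygen, in the tert-butoxy member. No bond forms or breaks at C9 as drawn, but its two neighbours, C3 and C8, are the carbons where those bonds form and break. In each product C3 carries O4, O4 carries Se7, Se7 carries the methyl group, C8 is a terminal methylene carbon, and the group on C9 is untouched.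

The two barriers have the same kind of zero: the reactant at its lowest located minimum; one set of geometries, from B3LYP-D3(BJ)/def2-SVP, serves both kinds of energy, and the harmonic frequencies come from there too; the level and the medium stay the same throughout: B3LYP-D3(BJ)/def2-SVP, in the gas phase; gaps of 1.0 kcal/mol or less are left uncalled; the free energies are for 298.15 K, each molecule taken as an ideal gas at 1 atm.

In electronic energy the calculation gives 6.0 kcal/mol for the nitro member and 13.4 kcal/mol for the tert-butoxy member; between the two lies a gap of 7.4 kcal/mol, the nitro member being the lower.

In free energy the barrier is 7.2 kcal/mol for the nitro member and 13.7 kcal/mol for the tert-butoxy member; the gap is 6.5 kcal/mol, and the lower barrier is the nitro member's.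

Between electronic energy and free energy the two barriers move by +1.2 kcal/mol (the nitro member) and +0.3 kcal/mol (the tert-butoxy member); the tert-butoxy member's barrier less the nitro member's makes a gap of +7.4 kcal/mol before the change and of +6.5 kcal/mol after, a move of 0.9 kcal/mol.

For the 156 pairs counted in this class, which 125 reactions make up, the same change of the kind of energy moves a barrier by 0.3 kcal/mol in the median and a pair's gap by 0.4 kcal/mol, sizes without sign; eight of ten gaps move by 0.9 kcal/mol or less; 86 of the pairs have a gap that is called in electronic energy: in free energy the order is kept in 76 of these, turned round in none and too close to call in 10; the count takes in this pair too.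

For a further pair of this class, take the gap in electronic energy as the estimate of the gap in free energy, usually to within 0.9 kcal/mol; a barrier by itself moves by 0.3 kcal/mol in the median, no further than a gap (0.4 kcal/mol); these numbers leave aside how near the harmonic treatment comes to the truth.

This pair's gap moves by 0.9 kcal/mol, within the allowance of 0.9 kcal/mol; the order of the two holds, with the nitro member the lower in electronic energy as in free energy.

How often such an estimate holds was counted on some computed cases of the class; for further cases it may hold less often.

Outside that comparison, on the same geometries, the more reliable ωB97M-V/def2-TZVP gives electronic barriers of 11.8 kcal/mol for the nitro member and 23.6 kcal/mol for the tert-butoxy member.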